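`CO[c:4]1[cH:6][cH:1]o[cH:9]1.c1coc([CH:2]=[O:7])n1`

The question is what happens to the barrier of the cycloaddition between a furan and an aldehyde when the methoxy group on C4 of the furan is replaced by a phenyl group. In `CO[c:4]1[cH:6][cH:1]o[cH:9]1.c1coc([CH:2]=[O:7])n1>>CO[C:4]1=[CH:6][C@H:1]2O[C@@H:9]1[C@@H:2](c1ncco1)[O:7]2`, the methoxy group sits on C4 of the furan and the oxazole ring sits on C2, the aldehyde carbon. The phenyl member starts from `c1ccc(-[c:4]2[cH:6][cH:1]o[cH:9]2)cc1` and the same aldehyde, with the phenyl group on C4. C4 is bonded to C6 and to C9. Two bonds form: C9-C2, which joins a ring carbon beside the furan oxygen to the aldehyde carbon, and C1-O7, which joins the other carbon beside that oxygen to the aldehyde oxygen. C2-O7 drops to a single bond and C4-C6 rises to a double bond. The varied group therefore stands on an atom that gains no new bond, right next to C9, an atom that does.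

The forecaster reasoned that a methoxy group on C4 would place negative charge on C9 for its attack on the carbonyl carbon. It reasoned that a phenyl group would be a much weaker donor with its donation split between two rings. The forecaster thought that the phenyl ring would also meet the oxazole ring near the forming C9-C2 bond and that this repulsion would push the barrier up. The forecaster concluded that the methoxy member would have the lower barrier, and it guessed the size of the gap as well.

Here the level is ωB97M-V/def2-TZVP//B3LYP-D3(BJ)/def2-SVP in the gas phase, energies are told in electronic energy and a barrier is measured from the separated molecules, save where something else is named. Concerning the sign of the effect, the blind forecast that the methoxy member would have the lower barrier holds: the barrier in electronic energy above the separated molecules at ωB97M-V/def2-TZVP//B3LYP-D3(BJ)/def2-SVP in the gas phase for the methoxy member, 15.3 kcal/mol, is lower than that for the phenyl member, 17.5 kcal/mol. The blind forecast of 3.0 kcal/mol for the gap by which the methoxy member would lie below the other, both barriers taken in electronic energy above the separated molecules at ωB97M-V/def2-TZVP//B3LYP-D3(BJ)/def2-SVP in the gas phase, came out 0.8 kcal/mol too large, which counts as a hit. In the calculation, the barrier in electronic energy above the separated molecules at ωB97M-V/def2-TZVP//B3LYP-D3(BJ)/def2-SVP in the gas phase of the phenyl member lies 2.2 kcal/mol above that of the methoxy member.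

In both members the reacting atoms form a ring of six atoms at the endo transition state. For these structures, the bond orders are of Wiberg's kind, in the IAO basis and the charges are IAO charges, at B3LYP-D3(BJ)/def2-SVP. The group stands next to C9. The bonds to take up are then C9-C2 and C1-O7. At the transition state of the methoxy member, C1-O7 is less advanced than C9-C2, and C9-C2 is further along than C1-O7 at the transition state of the phenyl member. The transition state is central in both members. The two members are about the same in the share of its change in bond order that C9-C2 has made, the share of its change in bond order that C1-O7 has made, the charge on C1, the charge on C2 and the charge on O7, all at the transition state. At the atom next to the varied group, the calculation shows C9 with a charge of 0.02 e at the transition state of the methoxy member and C9 with a charge of 0.04 e at the transition state of the phenyl member. As to where the step ends, the reaction energy in electronic energy between the separate, relaxed molecules of the two sides at ωB97M-V/def2-TZVP//B3LYP-D3(BJ)/def2-SVP in the gas phase for the methoxy member, -5.7 kcal/mol, is lower than that for the phenyl member, -2.7 kcal/mol. For comparison, the barrier in electronic energy above the separated molecules at B3LYP-D3(BJ)/def2-SVP in the gas phase for the methoxy member, 14.9 kcal/mol, is lower than that for the phenyl member, 17.0 kcal/mol.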